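Let me start with what is drawn: `C/[CH:3]=[CH:9]/[CH:4]=[CH2:7].CC/[CH:5]=[N:8]/C>>CC[C@H:5]1[CH2:7][CH:4]=[CH:9][C@H:3](C)[N:8]1C`.

Two bonds have to be made: C7-C5 and C3-N8. Nothing drawn breaks outright. The remaining changes are changes of bond type. C9-C3 drops to a single bond. C7-C4 drops to a single bond. C5-N8 drops to a single bond. C4-C9 rises to a double bond.

I check the ends of each partner. C3 carries a methyl group, and C7 is a methylene end. C5 carries the ethyl group, and N8 carries a methyl group. Joining C7 to C5 and C3 to N8 closes a ring. I count it: N8, C3, C9, C4, C7, C5. That makes six members. C3 and C5 are stereocentres in the product.

As drawn, from left to right, this step is a hetero-Diels-Alder reaction of a diene with a heterodienophile.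

The saddle point I am working with is the exo one, with ethyl as the reference group, and its reacting atoms form a ring of six atoms.

Now the questions. How high is the barrier? What does that word mean here, when one saddle point can carry several numbers? How far does the number move with the level? How far does it move with the medium? Where does the step end?

I need a frame before I quote anything. I commit to this one: the setting, unless another is named: electronic energy, ωB97M-V/def2-TZVP//B3LYP-D3(BJ)/def2-SVP, the gas phase, with a barrier measured from the separated molecules.

In that frame, the step faces a 23.5 kcal/mol barrier at ωB97M-V/def2-TZVP//B3LYP-D3(BJ)/def2-SVP in the gas phase, in electronic energy, above the separated molecules.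

That is my reference number. I hold on to it and change one thing at a time.

The level comes next. The structures stay as they are, and only the energy evaluation changes. With the saddle point and the minima on both sides kept as optimised at B3LYP-D3(BJ)/def2-SVP, the barrier in electronic energy above the separated molecules in the gas phase comes to 18.2 kcal/mol at B3LYP-D3(BJ)/def2-SVP, 22.1 kcal/mol at B3LYP-D3(BJ)/def2-TZVP, 19.0 kcal/mol at PBE0-D3(BJ)/def2-TZVP and 23.5 kcal/mol at ωB97M-V/def2-TZVP.

That makes four numbers for one saddle point. I set two of them against the level that made the geometries. Going from B3LYP-D3(BJ)/def2-SVP to B3LYP-D3(BJ)/def2-TZVP//B3LYP-D3(BJ)/def2-SVP, in electronic energy in the gas phase, raises the barrier, counted from the separated molecules, by 3.9 kcal/mol. Then the second comparison: going from B3LYP-D3(BJ)/def2-SVP to PBE0-D3(BJ)/def2-TZVP//B3LYP-D3(BJ)/def2-SVP, in electronic energy in the gas phase, moves the barrier, counted from the separated molecules, by 0.8 kcal/mol: the two values count as about the same.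

Last among the variables comes the medium, and I take one continuum at a time. The barrier, counted from the separated molecules, rises by 1.9 kcal/mol on the way from the gas phase into a conductor-like polarizable continuum model of acetonitrile, at B3LYP-D3(BJ)/def2-SVP, in electronic energy. With the other model of that solvent, the barrier, counted from the separated molecules, rises by 1.7 kcal/mol on the way from the gas phase into the SMD (solvation model based on density) continuum model of acetonitrile, at B3LYP-D3(BJ)/def2-SVP, in electronic energy. For the remaining solvent, the barrier, counted from the separated molecules, rises by 1.2 kcal/mol on the way from the gas phase into the SMD (solvation model based on density) continuum model of toluene, at B3LYP-D3(BJ)/def2-SVP, in electronic energy.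

That leaves the end of the path. The ring is closed and the product stands.

The step has a -27.2 kcal/mol reaction energy at B3LYP-D3(BJ)/def2-SVP in the gas phase, in electronic energy, between the minima at the two ends of the path.

The same minima give a -29.4 kcal/mol reaction energy at ωB97M-V/def2-TZVP//B3LYP-D3(BJ)/def2-SVP in the gas phase, in electronic energy, between the minima at the two ends of the path.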